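I start with what is drawn. The first molecule is `C[C:7](C)=[N+:5]=[N-:9]`. C7 carries two methyl groups. N5 is the central atom of the chain, with a formal plus charge, and N9 is the terminal atom, with a formal minus charge. The second molecule is `C[C:4]#[C:6]c1ccoc1`. C4 carries a methyl group, and C6 carries a furan ring. C4 and C6 share a triple bond. The chain ends C7 and N9 must add across C4 and C6, so a five-membered ring closes.

That can happen in two ways, and I write both down. On path 1, C7-C4 forms and N9-C6 forms: `C[C:7](C)=[N+:5]=[N-:9].C[C:4]#[C:6]c1ccoc1>>C[C:7]1(C)[N:5]=[N:9][C:6](c2ccoc2)=[C:4]1C`. The product is `C[C:4]1=[C:6](c2ccoc2)[N:9]=[N:5][C:7]1(C)C`. On path 2, C7-C6 forms and N9-C4 forms: `C[C:7](C)=[N+:5]=[N-:9].C[C:4]#[C:6]c1ccoc1>>C[C:7]1(C)[N:5]=[N:9][C:4](C)=[C:6]1c1ccoc1`. The product is `C[C:4]1=[C:6](c2ccoc2)[C:7](C)(C)[N:5]=[N:9]1`. In each product C4 and C6 are joined by a double bond, N5 and N9 are joined by a double bond, and C7 is joined to N5 by a single bond. On path 1 the methyl-bearing C4 ends up beside C7. On path 2 the ring-bearing C6 ends up there.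

Now for what one would expect from the structures alone. The forecaster reasoned that the two methyl groups on C7 would raise the highest occupied orbital of the first molecule and concentrate it on carbon. The forecaster argued that C7 would then seek the alkyne carbon with the larger empty-orbital coefficient. The forecaster thought that the furan ring would draw the lowest empty orbital of the alkyne toward itself, and that this would leave the larger coefficient on C4. The forecaster reasoned that orbital matching would therefore pair C7 with C4 and N9 with C6. The forecaster judged that the ring on C6 would also get in the way of C7 and its methyl groups, while the slim nitrogen end should tolerate the ring. The forecaster expected that path 1 would have the lower barrier, and it guessed a definite size for the gap.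

Unless something else is named, barriers are counted from the separated molecules and given in electronic energy, in the gas phase, at ωB97M-V/def2-TZVP//B3LYP-D3(BJ)/def2-SVP. As to the order of the two paths, the blind forecast that path 1 would have the lower barrier does not hold: the barrier in electronic energy above the separated molecules at ωB97M-V/def2-TZVP//B3LYP-D3(BJ)/def2-SVP in the gas phase on path 2, 13.6 kcal/mol, is lower than that on path 1, 15.4 kcal/mol. The blind forecast of 2.5 kcal/mol for the gap by which path 1 would lie below the other, both barriers taken in electronic energy above the separated molecules at ωB97M-V/def2-TZVP//B3LYP-D3(BJ)/def2-SVP in the gas phase, came out 4.3 kcal/mol too large.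

Next I go to the transition states. At each one the reacting atoms form a ring of five atoms. By bond order is meant the Wiberg bond order in the IAO basis, at B3LYP-D3(BJ)/def2-SVP.

Path 1 comes first. Its saddle point has lengths of 2.32 Å for C7-C4 and 2.33 Å for N9-C6 at the transition state of path 1. In bond order, C7-C4 stands at 27% of its change in bond order, and N9-C6 stands at 22% of its change in bond order.

Path 2 comes next. Its saddle point has lengths of 2.34 Å for C7-C6 and 2.23 Å for N9-C4 at the transition state of path 2. In bond order, C7-C6 stands at 26% of its change in bond order, and N9-C4 stands at 25% of its change in bond order.

I ask where these saddle points stand along their paths. In the calculation, the transition state is early in both paths.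

Now I set the two barriers side by side. Here the barrier in electronic energy above the separated molecules at ωB97M-V/def2-TZVP//B3LYP-D3(BJ)/def2-SVP in the gas phase of path 1 lies 1.8 kcal/mol above that of path 2. I commit to the result: path 2 is favoured over path 1, of the paths computed.

Then I turn to the two products, the isomers I drew at the start. The reaction energy in electronic energy between the separate, relaxed molecules of the two sides at ωB97M-V/def2-TZVP//B3LYP-D3(BJ)/def2-SVP in the gas phase on path 2, -59.9 kcal/mol, and that on path 1, -59.8 kcal/mol, are about the same.

One comparison remains, at the level of the geometries. The barrier in electronic energy above the separated molecules at B3LYP-D3(BJ)/def2-SVP in the gas phase on path 1, 12.5 kcal/mol, is higher than that on path 2, 11.0 kcal/mol.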